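`CCC(CC)[S@@H+:6][SiH2-:1]>>CCC(CC)[S:6][SiH3:1]`

`Clc1ccccc1C(c1ccccc1Cl)[S@H+:6][SiH2-:1]>>Clc1ccccc1C(c1ccccc1Cl)[S:6][SiH3:1]`

Each of the two reactions drawn here, read from left to right, is a shift of a hydrogen from sulfur to silicon in the Lewis adduct of a silylene with a single thiol molecule, the second half of the insertion into the S-H bond, computed in the gas phase.

Both the ethyl member and the 2-chlorophenyl member share the same working end: a sulfur, S6, drawn with a positive charge and holding a carbon, the silicon Si1 and the hydrogen H6. Si1 is drawn with a negative charge and carries two hydrogens of its own besides its link to S6. Each starting molecule is a thiol with its sulfur tied to a silylene silicon, and the thiol's hydrogen is still in place as H6. In both reactions Si1-H6 forms and S6-H6 breaks, in the same step, and Si1 and S6 stay joined throughout. Each product is neutral: S6 holds its carbon and Si1, and Si1 now holds three hydrogens, the former H6 among them.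

What differs lies on the carbon attached to S6. That carbon carries one hydrogen in both members, and it stands next to a reacting atom while taking no part in the bonds that change. In the ethyl member it also carries two ethyl groups. In the 2-chlorophenyl member it carries two 2-chlorophenyl rings, each with its chlorine on the ring carbon beside the one attached to that central carbon. The changed groups thus stand two bonds from S6 and three from Si1, and neither sits on an atom that forms or breaks a bond.

The numbers compared are electronic energies in the gas phase; at 1.0 kcal/mol or less a gap counts as too close to call; the zero of both barriers is the reactant at its lowest located minimum; each structure is the one optimised at B3LYP-D3(BJ)/def2-SVP, whatever the level of its energy.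

At B3LYP-D3(BJ)/def2-SVP the barrier is 16.3 kcal/mol for the ethyl member and 14.5 kcal/mol for the 2-chlorophenyl member; the 2-chlorophenyl member's is the lower by 1.8 kcal/mol.

The barriers at ωB97M-V/def2-TZVP are 20.0 kcal/mol for the ethyl member and 17.7 kcal/mol for the 2-chlorophenyl member: the 2-chlorophenyl member has the lower barrier, by 2.3 kcal/mol.

From B3LYP-D3(BJ)/def2-SVP to ωB97M-V/def2-TZVP the ethyl member's barrier moves by +3.7 kcal/mol and the 2-chlorophenyl member's by +3.2 kcal/mol; taken as the 2-chlorophenyl member's barrier less the ethyl member's, the gap is -1.8 kcal/mol at B3LYP-D3(BJ)/def2-SVP and -2.3 kcal/mol at ωB97M-V/def2-TZVP, a move of 0.5 kcal/mol.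

With 123 pairs of 117 reactions of this class counted, barriers move by 3.8 kcal/mol in the median, gaps by 0.5 kcal/mol, each taken without its sign; in eight of ten pairs the gap moves by 0.9 kcal/mol at most; taken over the 50 pairs whose gap is called at B3LYP-D3(BJ)/def2-SVP: the same order at ωB97M-V/def2-TZVP in 42, the other order in none, too close to call in 8; this pair is one of those counted.

Turning to a further pair of the class, the gap at B3LYP-D3(BJ)/def2-SVP stands for the gap at ωB97M-V/def2-TZVP, give or take 0.9 kcal/mol in eight cases of ten; against a gap's 0.5 kcal/mol, a barrier's own median move is 3.8 kcal/mol: twice as much or more; none of these numbers says how accurate either level is.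

This pair's gap moves by 0.5 kcal/mol, within the allowance of 0.9 kcal/mol; the 2-chlorophenyl member has the lower barrier at B3LYP-D3(BJ)/def2-SVP and at ωB97M-V/def2-TZVP alike: the order holds.

How often such an estimate holds was counted on some computed cases of the class; for further cases it may hold less often.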